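Both reactions join a substituted butadiene to the same nitroalkene, `C=C(C)[N+](=O)[O-]`. In the methyl member the diene is `C=CC(=C)C`, in the trifluoromethyl member it is `C=CC(=C)C(F)(F)F`. The labelled equation of the methyl member is `C[C:5]([CH:6]=[CH2:9])=[CH2:2].C[C:8]([N+](=O)[O-])=[CH2:1]>>C[C:5]1=[CH:6][CH2:9][C@@:8](C)([N+](=O)[O-])[CH2:1][CH2:2]1`. C9-C8 forms and C2-C1 forms, and the reacting atoms make a ring of six at an exo transition state. C8 carries the nitro group and a methyl group; C1 is a plain methylene end.

Where does the change sit? The varied group stands on C5. C5 itself receives no new bond. It is the direct neighbour of C2, one of the two diene ends, and C9 lies at the other end of the diene, beyond C6.

What would one expect from the structures alone? The forecaster reasoned that the barrier would depend on how well the diene gives electron density to the nitroalkene. It thought that a methyl group on C5 should help this donation. The forecaster argued that a trifluoromethyl group would pull density out of the diene and would leave C2 a poorer nucleophile toward C1. It expected the methyl member to have the clearly lower barrier.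

A word on the energies comes now: what follows is electronic energy at ωB97M-V/def2-TZVP on geometries from B3LYP-D3(BJ)/def2-SVP in the gas phase wherever nothing else is named, with each barrier counted from the separated molecules. On the question of which member stands where, the blind forecast that the methyl member would have the lower barrier does not hold: the barrier in electronic energy above the separated molecules at ωB97M-V/def2-TZVP//B3LYP-D3(BJ)/def2-SVP in the gas phase for the methyl member, 18.0 kcal/mol, is higher than that for the trifluoromethyl member, 16.1 kcal/mol. Going from one member to the other, the barrier in electronic energy above the separated molecules at ωB97M-V/def2-TZVP//B3LYP-D3(BJ)/def2-SVP in the gas phase of the trifluoromethyl member lies 1.9 kcal/mol below that of the methyl member. The blind forecast of 3.0 kcal/mol for the gap by which the methyl member would lie below the other, both barriers taken in electronic energy above the separated molecules at ωB97M-V/def2-TZVP//B3LYP-D3(BJ)/def2-SVP in the gas phase, came out 4.9 kcal/mol too large.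

How do the two new bonds stand at each saddle point? For what follows, bond orders are Wiberg bond orders in the IAO basis and charges are IAO charges, at B3LYP-D3(BJ)/def2-SVP. The varied group is next to C2. The bond to ask about at once is C2-C1, and then its partner C9-C8. In the optimised structure, C2-C1 at the transition state of the methyl member, 2.08 Å, is shorter than C9-C8, 2.51 Å, and at the transition state of the methyl member, C2-C1 is further along than C9-C8. With the fluorinated group in place, C2-C1 at the transition state of the trifluoromethyl member, 2.09 Å, is shorter than C9-C8, 2.48 Å, and at the transition state of the trifluoromethyl member, C2-C1 is further along than C9-C8. On the position along the path, the transition state is early in both members.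

What stays put between the members? Set side by side, the two members are about the same in the C2-C1 distance, the charge on C9, the charge on C2 and the charge on C1, all at the transition state. One reacting atom outside that list is C8. The calculation assigns 0.03 e on C8 at the transition state of the methyl member and 0.05 e on C8 at the transition state of the trifluoromethyl member.

Where does each step end? Both products are cyclohexenes with the varied group on the ring double bond, and the reaction energy in electronic energy between the separate, relaxed molecules of the two sides at ωB97M-V/def2-TZVP//B3LYP-D3(BJ)/def2-SVP in the gas phase for the trifluoromethyl member, -52.6 kcal/mol, is lower than that for the methyl member, -50.4 kcal/mol.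

What does the geometry's own level say about the two barriers? There, the barrier in electronic energy above the separated molecules at B3LYP-D3(BJ)/def2-SVP in the gas phase for the methyl member, 10.3 kcal/mol, is higher than that for the trifluoromethyl member, 8.2 kcal/mol.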